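In `C[n:5]1[n:6][n:1][c:4](-c2ccc(-c3ccc(F)cc3)o2)[n:8]1>>C[N-:5][N+:8]#[C:4]c1ccc(-c2ccc(F)cc2)o1.[N:6]#[N:1]`, the bonds that have to be broken are C4-N1 and N5-N6. As drawn, from left to right, this step is a loss of dinitrogen from a 2-substituted tetrazole to a nitrile imine. No bond in the drawing joins atoms that were apart in the reactant. The reactant is a neutral five-membered ring of four nitrogens and one carbon, running N5, N6, N1, C4, N8 and back to N5. N5 carries a methyl group. C4 carries a furan ring, joined through a furan carbon next to the ring oxygen, and the other carbon next to that oxygen bears a para-fluorophenyl group. The two breaking bonds open the ring at two places and separate N6 and N1 from the other ring atoms as dinitrogen, a neutral molecule in which N6-N1 is drawn as a triple bond. The three remaining ring atoms make up the open chain of the second product, in the order C4, N8, N5. In that chain, C4 is bonded to the furan carbon and to N8, and C4-N8 is drawn as a triple bond. N8 has the formal positive charge. N5, bonded to N8 and to the methyl carbon, has the formal negative charge. A barrier is counted from the reactant at its lowest located minimum; one level serves throughout, B3LYP-D3(BJ)/def2-SVP, and the energies are electronic; the geometries are those optimised in the gas phase, and a solvent model enters by single-point energies on them. This step's barrier stands at 46.9 kcal/mol in a conductor-like polarizable continuum model of acetonitrile and at 48.0 kcal/mol in the SMD (solvation model based on density) continuum model of acetonitrile; the shift with the change of model is +1.1 kcal/mol. Across the 274 steps counted in this class, the median of the shifts is +1.1 kcal/mol, and +0.7 kcal/mol to +1.3 kcal/mol is the span of eight in ten; this step is one of the counted; it lies within that span. Where a further step of this class comes in, to get the barrier in the SMD model of acetonitrile, add 1.1 kcal/mol to the one in the conductor-like model of acetonitrile; the margin that goes with the estimate is 0.4 kcal/mol, the span's greatest distance from the median; the margin is on the shift alone, not on how true either model is. For the step at hand, 46.9 kcal/mol plus 1.1 kcal/mol gives 48.0 kcal/mol, the very value computed in the SMD model of acetonitrile, to the tenth; had nothing been added, 1.1 kcal/mol would lie between the two.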